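Student: Can you take me through `C/[N+:3]([CH2-:9])=[CH:8]\C.C/[CH:4]=[CH:7]\CO>>C[N:3]1[CH2:9][C@H:7](CO)[C@H:4](C)[C@H:8]1C`, from the structures to the barrier?

Tutor: Two bonds have to be made, C8-C4 and C9-C7, and neither partner is drawn as losing a bond outright. Two others change in the drawing: C8-N3 drops to a single bond, and C4-C7 drops to a single bond. Let us read the partners atom by atom. In `C/[N+:3]([CH2-:9])=[CH:8]\C`, N3 carries a methyl group and a formal positive charge. It is joined to C9, a methylene end with a formal negative charge, and it is doubly bonded to C8, which carries a methyl group of its own. In `C/[CH:4]=[CH:7]\CO`, the double bond runs between C4 and C7. C4 carries a methyl group and C7 carries a hydroxymethyl group. C8 binds to C4 and C9 binds to C7, so a ring closes through N3. The product `C[C@H:4]1[C@@H:7](CO)[CH2:9][N:3](C)[C@@H:8]1C` is a five-membered ring with one nitrogen atom. Its ring runs from N3 to C9, C7, C4, C8 and back to N3, and the methyl groups and the hydroxymethyl group stay on as substituents. The step drawn here, read from left to right, is a 1,3-dipolar cycloaddition of an azomethine ylide to an alkene. The transition state in the calculation is exo.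

Two things stay open for us: the place of that transition state and the height of the barrier. To read the numbers, keep two conventions in mind. Unless the sentence names something else, read every energy as electronic energy at B3LYP-D3(BJ)/def2-SVP in the gas phase and every barrier as measured from the complex of the two partners. Bond orders are Wiberg bond orders in the IAO basis and charges are IAO charges.

Now look at the atom pairs C8 with C4 and C9 with C7: at 1% of the stretch of the path in which the bonds change, the electronic energy at B3LYP-D3(BJ)/def2-SVP in the gas phase is 3.9 kcal/mol above the complex of the two partners, with C8-C4 at 2.83 Å (bond order 0.06), C9-C7 at 3.04 Å (0.06). Where does the transition state lie? The transition state is reached at 39% of the stretch of the path in which the bonds change. Judged by how far the bond changes have come at the transition state, 25% on average (under 40% early, over 60% late), the transition state is early; the per cent of the stretch says where it lies on the way, which is another measure. How high is the barrier to it? The calculation gives a 6.7 kcal/mol barrier in electronic energy above the complex of the two partners at B3LYP-D3(BJ)/def2-SVP in the gas phase. Beside it stands a 6.4 kcal/mol barrier in electronic energy above the complex of the two partners at ωB97M-V/def2-TZVP//B3LYP-D3(BJ)/def2-SVP in the gas phase. Along the path the bonds change in one stage.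

Take C8-C4 and C9-C7 once again: at 74% of the stretch of the path in which the bonds change, the electronic energy at B3LYP-D3(BJ)/def2-SVP in the gas phase is 10.7 kcal/mol below the complex of the two partners, with C8-C4 at 1.94 Å (bond order 0.74), C9-C7 at 2.11 Å (0.69). From the point at 74% of that stretch the energy has 42.6 kcal/mol yet to fall to the minimum at the product end of the path. The step as a whole has a -53.3 kcal/mol reaction energy in electronic energy between the minima at the two ends of the path at B3LYP-D3(BJ)/def2-SVP in the gas phase. For steps of this kind the more reliable ωB97M-V/def2-TZVP puts the reaction energy about 9 kcal/mol lower than B3LYP-D3(BJ)/def2-SVP does, which would make it about -62 kcal/mol for this step.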